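Student: The same cyano-substituted four-membered ring is drawn going three different ways; what separates the three transition states, and how high does each one stand?

Tutor: Begin with the reactant as drawn, `N#C[C@H]1CCN1`. It is a saturated ring of four atoms: one nitrogen and three carbons. One carbon next to the ring nitrogen carries a hydrogen and the cyano group. The other two ring carbons are methylene groups, one bonded to the nitrogen, one bonded to the carbon that bears the cyano group.

Channel 2 reads `N#C[C@@H]1[NH:8]C[CH2:12]1>>N#C[C@@H]1[NH2+:8]C[CH-:12]1`. C12 is the methylene carbon next to the cyano-bearing carbon, and N8 is the ring nitrogen. C12-H12 breaks and N8-H12 forms, and the product is drawn with a formal negative charge on C12 and a formal positive charge on N8.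

Channel 1 reads `C1C[C@H:9]([C:3]#[N:4])N1>>C1C[C@H:9]([N+:4]#[C-:3])N1`. The ring is the same on both sides. C3-C9 breaks and N4-C9 forms, so the cyano group of the reactant is drawn in the product as an isocyano group on C9.

Channel 3 reads `N#C[C@H:9]1C[CH2:6][NH:8]1>>[H][H].[N-]=C=[C:9]1C[CH+:6][NH:8]1`. C9 bears the cyano group, and C6 is the methylene carbon beside N8. C9-H9 and C6-H6 break, and H9-H6 forms, giving dihydrogen next to a ring drawn with a formal positive charge on C6 and a formal negative charge on the terminal nitrogen.

Three questions are open. What are the lengths of the changing bonds at each saddle point? Where does each saddle point lie between its two sides? How high is each barrier?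

A word on definitions: bond orders are Wiberg bond orders in the IAO basis and charges are IAO charges, at B3LYP-D3(BJ)/def2-SVP on the data set's geometries.

For channel 2 the optimised saddle point has lengths of 1.18 Å for N8-H12 and 1.63 Å for C12-H12 at the transition state of channel 2. The atoms involved carry a charge of -0.47 e on C12, a charge of 0.25 e on H12 and a charge of -0.28 e on N8. On its position, the transition state of channel 2 is late.

For channel 1 the cyano group is found with lengths of 2.51 Å for N4-C9 and 2.38 Å for C3-C9 at the transition state of channel 1. Which of these two bonds has come further? In the calculation, at the transition state of channel 1, C3-C9 is further along than N4-C9. The cyano carbon has a charge of -0.31 e on C3 at the transition state of channel 1, beside a charge of -0.40 e on N4 and a charge of 0.14 e on C9. On position, the transition state of channel 1 is central.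

For channel 3 the hydrogen pair shows H9-H6 at 0.89 Å at the transition state of channel 3. On the two breaking bonds, C6-H6 at the transition state of channel 3, 1.70 Å, is longer than C9-H9, 1.66 Å, and C6-H6 and C9-H9 are about equally far along at the transition state of channel 3. The two hydrogens carry a charge of -0.04 e on H6 at the transition state of channel 3 and a charge of 0.00 e on H9. As for position, the transition state of channel 3 is late.

Now the energies, with the convention stated once: the level is ωB97X-D3/def2-TZVP in the gas phase and the energies are given in electronic energy, unless something else is named; a barrier is counted from the reactant as the data set optimised it. The energies at ωB97X-D3/def2-TZVP are those of the data set of Grambow, Pattanaik and Green; the set checked for each saddle point that the motion of the imaginary mode fits the bonds that change and reports no path followed down from any of them; bond orders, charges and any energy named at B3LYP-D3(BJ)/def2-SVP are ours, on the data set's geometries.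

The three barriers come out as follows, in rising order of the barrier in electronic energy at ωB97X-D3/def2-TZVP in the gas phase (above the reactant as the data set optimised it): channel 1, 52.0 kcal/mol; channel 3, 79.8 kcal/mol; channel 2, 81.6 kcal/mol. The verdict of the computed barriers is that channel 1 has the smallest barrier of the channels told here. For the gaps, the barrier in electronic energy at ωB97X-D3/def2-TZVP in the gas phase (above the reactant as the data set optimised it) of channel 3 lies 27.8 kcal/mol above that of channel 1. Likewise, the barrier in electronic energy at ωB97X-D3/def2-TZVP in the gas phase (above the reactant as the data set optimised it) of channel 2 lies 29.6 kcal/mol above that of channel 1.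

And the product sides? Here the calculation gives, in rising order of the reaction energy in electronic energy at ωB97X-D3/def2-TZVP in the gas phase (between the two sides as the data set optimised them): channel 1, 17.6 kcal/mol; channel 3, 66.5 kcal/mol; channel 2, 70.3 kcal/mol.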